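Across `N#C[C@H:5]1[C:4](=O)[CH:6]=[C:2]1OC(F)(F)F>>N#C/[CH:5]=[C:2](\OC(F)(F)F)[CH:6]=[C:4]=O`, one bond has to be broken, C4-C5, and no bond forms between atoms that were apart in the reactant; the other changes are changes of order among C2, C4, C5 and C6. As drawn, from left to right, this step is an electrocyclic ring opening of a cyclobutenone to a vinylketene.

The reactant holds one four-membered ring, built from C2, C4, C5 and C6. C4 is the carbonyl carbon of that ring, with its oxygen outside the ring, and it is singly bonded to both C5 and C6. C6 carries one hydrogen and is joined to C2 by the one carbon-carbon double bond of the ring. C2 bears the trifluoromethoxy group through its oxygen and closes the ring with a single bond to C5. C5 is the one saturated ring atom: it carries a hydrogen and the cyano group, and it is a stereocentre as drawn. The bond that goes, C4-C5, joins the carbonyl carbon to this stereocentre.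

With C4-C5 broken the ring is open, and the product is a chain running C5, C2, C6, C4. C2-C5 rises to a double bond, C4-C6 rises to a double bond, and C2-C6 drops to a single bond. C4 now bears two double bonds, one to C6 and one to its oxygen. C5, now doubly bonded, carries its hydrogen and the cyano group, and the stereocentre is gone. The new C2-C5 double bond is drawn with the cyano group and the trifluoromethoxy group on the same side of it.

Both barriers are electronic energies in the gas phase, counted from the reactant at its lowest located minimum, on geometries from B3LYP-D3(BJ)/def2-SVP. 15.3 kcal/mol at B3LYP-D3(BJ)/def2-SVP, 14.2 kcal/mol at B3LYP-D3(BJ)/def2-TZVP: this step's barrier moves by -1.1 kcal/mol between the two. Over 578 steps of the class, computed alike, that change has a median of -1.3 kcal/mol; its middle eight tenths run from -2.1 kcal/mol to -0.7 kcal/mol: this step lies inside that span. In eight of ten or more of these steps the class's median, added to the barrier at B3LYP-D3(BJ)/def2-SVP, gave the barrier at B3LYP-D3(BJ)/def2-TZVP to within 0.8 kcal/mol: on a next step of the class computed alike allow for that much. For this step too the sum came within the allowance: 14.0 kcal/mol, 0.2 kcal/mol from its barrier at B3LYP-D3(BJ)/def2-TZVP.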